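Which groups sit on or next to the reacting atoms in `F[C:9]1=[CH:2][C@@H:6](c2ccccc2)[N:5]=[N:8][CH2:3]1>>F[C:9](/[CH:2]=[CH:6]/c1ccccc1)=[CH2:3].[N:5]#[N:8]`?

The step drawn here, read from left to right, is a retro-Diels-Alder loss of dinitrogen from a 3,6-dihydropyridazine to a diene.

C6 carries a phenyl group and one hydrogen, and it is a stereocentre as drawn. C3 is a methylene carbon. C9, its neighbour, carries fluorine, and C2, next to C6, carries one hydrogen.

How is the reactant, `F[C:9]1=[CH:2][C@@H:6](c2ccccc2)[N:5]=[N:8][CH2:3]1`, built? It is a six-membered ring of four carbons and two nitrogens, with a double bond between N5 and N8 and another between C9 and C2.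

Which bonds break? Two do: C6-N5 and C3-N8, the only links between carbon and nitrogen.

What becomes of the remaining ring bonds? N8-N5 rises to a triple bond, and these two atoms leave as dinitrogen, `N#N`. C2-C9 drops to a single bond. C6-C2 rises to a double bond, and C9-C3 does too.

What remains of the carbon skeleton? An open chain, the diene `[CH2:3]=[C:9](F)/[CH:2]=[CH:6]/c1ccccc1`, with C3 at one end and C6 at the other. As drawn, the phenyl group and C9 stand trans across C6-C2.

Barriers are heights above the reactant at its lowest located minimum; nothing was optimised in a solvent model: the gas-phase geometries are kept, and the energy in such a model is computed on them as they are; one level serves throughout, B3LYP-D3(BJ)/def2-SVP, and the energies are electronic.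

For this step the calculation gives a barrier of 7.5 kcal/mol in a conductor-like polarizable continuum model of acetonitrile and of 8.0 kcal/mol in the SMD (solvation model based on density) continuum model of acetonitrile; the shift with the change of model is +0.5 kcal/mol.

With 345 steps of this class counted, the median of the shifts is +0.7 kcal/mol, and +0.5 kcal/mol to +0.9 kcal/mol is the span of eight in ten; this step is one of the counted; it lies at the lower edge of that span.

With a further step of the class in view, the barrier in the SMD model of acetonitrile is estimated as the one in the conductor-like model of acetonitrile plus 0.7 kcal/mol, the margin being 0.2 kcal/mol, the farthest that the span runs from its median; such a margin leaves each model's own error aside.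

This step's barrier by the rule is 7.5 kcal/mol plus 0.7 kcal/mol, which is 8.2 kcal/mol, while the SMD model of acetonitrile gives 8.0 kcal/mol, so that 0.2 kcal/mol lies between the two, inside the margin; the barrier in the conductor-like model of acetonitrile, left as it is, lies 0.5 kcal/mol from the value computed in the SMD model of acetonitrile.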